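What does the step `COC[C:1](COC)=[C:8]=O.CO[C:3]#[CH:9]>>COC[C:1]1(COC)[C:8](=O)[CH:9]=[C:3]1OC` do at its labelled atoms, and how high is its barrier?

In the ketene `COC[C:1](COC)=[C:8]=O`, C1 carries two methoxymethyl groups and is doubly bonded to C8, which is also doubly bonded to the oxygen. In the alkyne `CO[C:3]#[CH:9]`, C3 carries a methoxy group, C9 carries a hydrogen, and a triple bond joins these two carbons.

The step drawn here, read from left to right, is a [2+2] cycloaddition of a ketene with an alkyne to a cyclobutenone.

Two bonds form between the two molecules: C1-C3, which joins the carbon bearing the methoxymethyl groups to the carbon bearing the methoxy group, and C8-C9, which joins the ketene's oxygen-bearing carbon to the alkyne carbon bearing the hydrogen. C1-C8 drops to a single bond. C9-C3 changes from a triple bond to a double bond. The product `COC[C:1]1(COC)[C:8](=O)[CH:9]=[C:3]1OC` has a new four-membered ring of C1, C8, C9 and C3. In that ring C1 is a saturated carbon with four carbon neighbours, C8 is a ketone carbon, and C9 and C3 are the two ends of the ring double bond, with the methoxy group on C3.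

Counted from the separated molecules: electronic energies, gas phase, geometries from B3LYP-D3(BJ)/def2-SVP throughout. This step's barrier is 12.1 kcal/mol at B3LYP-D3(BJ)/def2-SVP and 15.8 kcal/mol at B3LYP-D3(BJ)/def2-TZVP: it moves by +3.7 kcal/mol. The median move among 102 steps of its class computed alike is +3.0 kcal/mol; eight of ten moves range from +2.2 kcal/mol to +4.3 kcal/mol: this step lies inside that span. For a next step computed alike, put the B3LYP-D3(BJ)/def2-TZVP barrier at the B3LYP-D3(BJ)/def2-SVP barrier plus the class's median, allowance 1.3 kcal/mol: eight of ten or more of the counted steps lay inside. If nothing is added, this step's barrier at B3LYP-D3(BJ)/def2-SVP is 3.7 kcal/mol off the one at B3LYP-D3(BJ)/def2-TZVP; the sum comes to 15.1 kcal/mol with the median, 0.7 kcal/mol away: within the allowance. The 102 steps counted include this step.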